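The reactant `[O:8]=[c:2]1[o:7][nH][cH:3][c:6]1O` is a five-membered ring. C2 carries the exocyclic oxygen O8 and is bonded to the ring oxygen O7 and to C6. C6 bears a hydroxyl group and is joined to C3, a ring carbon with one hydrogen. C3 is bonded to the ring nitrogen, which carries a hydrogen and holds O7. In the product `[O:8]=[C:2]=[C:6](O)[CH:3]1N[O:7]1` the atoms C3, nitrogen and O7 make a three-membered ring, while C2 stands in a cumulated chain between C6 and O8. Two σ bonds change as drawn: C2-O7 breaks and C3-O7 forms, while in the Kekulé form a double bond moves from C3-C6 to C2-C6. O7 stays on the nitrogen throughout. The reacting atoms C2, C6, C3 and O7 form a ring of four atoms at the transition state.

From the structures one would expect a costly step. The forecaster reasoned that the reactant is a comfortable, delocalised ring, but mistakenly saw the hydroxyl group on C6 as feeding the carbonyl group, which is in fact fed by O7 and the ring nitrogen. The forecaster judged both the cumulated chain and the three-membered ring of the product to be high in energy, so the transition state should be late. The forecaster thought that the cumulated chain would form easily once C2-O7 stretches. The closure onto C3 was expected to be the costly part, since O7 would have to swing across and C3 would have to pyramidalise. The cleavage was therefore expected to run ahead of the closure, and the path was expected to run in two stages over one transition state. The forecaster concluded that the barrier should be the price of lost delocalisation and of both product groups.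

Two conventions come before the walk along the path. For the energies, unless something else is named, an energy here is an electronic energy at B3LYP-D3(BJ)/def2-SVP in the gas phase, and a barrier is counted from the minimum at the reactant end of the path. For the bonds, the bond orders are of Wiberg's kind, in the IAO basis.

The place to look at on the reactant side is O7, between the carbon it leaves and the carbon it is to reach: at 25% of the stretch of the path in which the bonds change the electronic energy at B3LYP-D3(BJ)/def2-SVP in the gas phase is 34.2 kcal/mol above the minimum at the reactant end of the path, with C3-O7 at 2.17 Å (bond order 0.06), C2-O7 at 1.74 Å (0.68).

Where does the top of the path lie? The calculation gives a barrier of 88.3 kcal/mol in electronic energy above the minimum at the reactant end of the path at B3LYP-D3(BJ)/def2-SVP in the gas phase. A single-point energy on the same geometry gives a barrier of 87.4 kcal/mol in electronic energy above the minimum at the reactant end of the path at ωB97M-V/def2-TZVP//B3LYP-D3(BJ)/def2-SVP in the gas phase. On the height, the blind forecast of 58.0 kcal/mol for the barrier in electronic energy above the minimum at the reactant end of the path at B3LYP-D3(BJ)/def2-SVP in the gas phase came out 30.3 kcal/mol too low. The location is also settled by the calculation: the transition state lies at 66% of the stretch of the path in which the bonds change. On the character of this saddle point, the blind forecast that the transition state would be late does not hold: judged by how far the bond changes have come, the transition state is central.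

What matters next is the position of O7 between its two carbon partners on the product side of the top. There the three-membered ring is the thing to watch: at 76% of the stretch of the path in which the bonds change the electronic energy at B3LYP-D3(BJ)/def2-SVP in the gas phase is 84.0 kcal/mol above the minimum at the reactant end of the path, with C3-O7 at 1.68 Å (bond order 0.69), C2-O7 at 2.10 Å (0.22).

Do the two bonds change one after the other? Each has its own midpoint along the path: C2-O7 reaches half of its change at 47% of the stretch of the path in which the bonds change, and C3-O7 reaches half of its change at 67% of that stretch. On the sequence, the blind forecast that C2-O7 would change before C3-O7 along the path holds: along the path C2-O7 changes before C3-O7. On the number of stages, the forecast that the path would run in two stages does not hold: the path has a single stage.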